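Start with what the drawing gives you: `C/[N:5]=[N+:9](\C)[N-:7]C(=O)CC#N.FC(F)[C:3]#[CH:6]>>C[N:5]1[N:9](C)[N:7](C(=O)CC#N)[C:3](C(F)F)=[CH:6]1`. Which groups sit on the reacting atoms? Take the chain of three nitrogens in the left-hand molecule, the azimine. N5, at one end, carries a methyl group and is joined by a double bond to N9. N9, the middle nitrogen, carries a second methyl group and a formal positive charge. N7, at the other end, carries the formal negative charge and an acyl group: the carbonyl carbon stands directly on N7, and that carbon is joined to a methylene, which bears a cyano group. Now the partner. The alkyne has a chain of three carbons. C6 is the terminal carbon and carries a hydrogen. C3 is the inner alkyne carbon and carries a difluoromethyl group, with both fluorines on the carbon joined to C3. As drawn, from left to right, this step is a 1,3-dipolar cycloaddition of an azimine to an alkyne.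

What changes between the two sides? Two bonds form, N5-C6 and N7-C3. You can read the pairing off the labels: N5, with its methyl group, bonds to the carbon that carries the hydrogen, and N7, with its acyl group, bonds to the carbon that carries the difluoromethyl group. N5-N9 drops to a single bond. The triple bond C6-C3 stands as a double bond in the product. Does anything leave? No: every atom of both molecules is still there on the right-hand side. And where do the formal charges go? The product as drawn has none. What you get is a five-membered ring that runs N5, N9, N7, C3, C6, with three nitrogens in a row. Each ring atom keeps its group: a methyl group on N5, a methyl group on N9, the acyl group on N7, the difluoromethyl group on C3 and the hydrogen on C6. So here is the question for you: how far along the path from the complex to this ring does the saddle point lie, and how does this step stand among its like?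

At B3LYP-D3(BJ)/def2-SVP in the gas phase: electronic energies, counted from the complex of the two partners; a bond's progress is the share made of its change in Wiberg bond order between the path's two ends. The barrier comes to 12.5 kcal/mol, the reaction energy to -53.1 kcal/mol. The saddle point has N5-C6 at 2.07 Å (bond order 0.38) and N7-C3 at 2.21 Å (bond order 0.27). There the two forming bonds have come 30% of their way on the mean; in its class, 158 steps computed alike, the median is 30% and eight of ten lie between 28% and 32%: this step lies inside that span. These steps split at their median reaction energy, -51.5 kcal/mol: the more downhill half has its saddle points at a median of 29%, the other half at 30%: within a point of each other: in this class the two halves do not part; this step is of the more downhill half. Three classes computed alike, in the order of their median reaction energies, each with that median and with the median of how far the bonds have come at its saddle points: this step's own class, 158 steps: -51.5 kcal/mol, 30%; 195 steps of the kind a rearrangement of an isocyanide to a nitrile: -19.3 kcal/mol, 61%; 158 steps of the kind a loss of carbon monoxide from a furan-2,3-dione to an alpha-oxoketene: +18.8 kcal/mol, 69%. In this step's class the bonds have come within 2 points of the class's median in eight of ten or more of the steps: so much to allow for on a next step of the class.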